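Notes to self on the two ways of opening `C[C@H:7]1[CH2:2][O:4]1`. Read the drawing before anything else. The ring has three atoms: O4, C2 and C7. C7 carries a methyl group and one hydrogen, H7. C2 is a methylene carbon with two hydrogens, one of them named H2. Both carbons are bonded to O4 and to each other.

The fork. In both paths the ring bond C7-C2 breaks, and a hydrogen crosses that bond in the same step. On path 2, written `C[C@@H:7]1[O:4][CH2:2]1>>C[C-:7]=[O+:4][CH3:2]`, C7-H7 breaks and C2-H7 forms. That leaves C7, still holding its methyl group, as the carbon with the formal negative charge next to a positively charged O4, and C2 ends as a methyl group on oxygen. On path 1, written `C[C@@H:7]1[O:4][CH2:2]1>>C[CH2:7][O+:4]=[CH-:2]`, C2-H2 breaks and C7-H2 forms. Now C2 is the carbon with the negative charge, and C7 ends up inside an ethyl group on O4. In each case the reacting atoms make a ring of three atoms at the transition state.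

What would one guess from the drawings alone? The forecaster reasoned that the question is where the methyl group ends up. It thought that an alkyl group on the carbene-like carbon should stabilise that centre, while a methyl group on the saturated carbon next to oxygen would buy hardly anything. The forecaster argued that this help should already be felt at the transition state. It also held that H7 would be the more loosely bound hydrogen, and that charge building on C7 would be supported better by the methyl neighbour than charge on the bare C2. The forecaster therefore expected path 2 to be the easier one by a clear margin.

Now the saddle points, path 2 to begin with. At this level the geometry has C2-H7 at 1.24 Å and C7-H7 at 1.44 Å and C7-C2 at 1.85 Å at the transition state of path 2. For path 1 the calculation gives C7-H2 at 1.18 Å and C2-H2 at 1.58 Å and C7-C2 at 1.89 Å at the transition state of path 1. A convention before any talk of progress: bond orders are Wiberg bond orders in the IAO basis, at B3LYP-D3(BJ)/def2-SVP. By that count, the three forming and breaking bonds have made 60% of their change in bond order on average at the transition state of path 2, and the transition state of path 2 is central. On the other route the three forming and breaking bonds have made 73% of their change in bond order on average at the transition state of path 1, and the transition state of path 1 is late.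

Energies next, and the convention for them: unless something else is named, an energy here is an electronic energy at ωB97M-V/def2-TZVP on geometries from B3LYP-D3(BJ)/def2-SVP in the gas phase, and a barrier is counted from the minimum at the reactant end of the path. On which path costs what: the forecast that path 2 would have the lower barrier holds: the barrier on path 1, 77.9 kcal/mol, is higher than that on path 2, 76.6 kcal/mol. As this level of theory has it, the barrier of path 2 lies 1.3 kcal/mol below that of path 1, and path 2 is favoured over path 1, of the paths computed. On the size of the gap: the forecast of 3.0 kcal/mol for the gap by which path 2 would lie below the other came out 1.7 kcal/mol too large, which counts as a hit.

Side by side at this level, the synchronicity at the transition state of path 1, 0.97, and that at the transition state of path 2, 0.97, are about the same. Which geometric feature comes with the lower barrier in this pair?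

In this pair the lower barrier goes with the shorter C7-C2 distance at the transition state.

And the bond-order progress?

In this pair the lower barrier goes with the smaller mean share of their change in bond order that the three forming and breaking bonds have made at the transition state.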